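How high is the barrier of this step, and how far does that number differ from one level of theory to another?

Let us begin with the drawing, before any energy comes in. Look at the reaction as drawn: `C[C:8](C)([NH2:3])[C@@H:5](O)[CH:6]=O>>C[C:8](C)=[CH:5]O.O=[CH:6][NH2:3]`. On the left, C8 carries two methyl groups and the amino group with N3. Its neighbour C5 carries a hydroxyl group and one hydrogen. Next to C5 stands C6, the aldehyde carbon, with its oxygen and its hydrogen.

Now compare the two sides. On the right, N3 sits on C6, and that pair makes up one product with the oxygen of C6. The other product holds C8 and C5, with the methyl groups still on C8 and the hydroxyl group still on C5. Reading the connections atom by atom, N3-C6 forms, while C5-C6 and C8-N3 break. C8-C5 rises to a double bond. At the saddle point, the reacting atoms form a ring of four atoms.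

The saddle point and the minima on both sides were optimised at B3LYP-D3(BJ)/def2-SVP. The levels B3LYP/def2-SVP, M06-2X/def2-TZVP and ωB97M-V/def2-TZVP are single points on those structures. That leaves three open questions. How high is the barrier at the level of the optimisation? What does each of the other levels give for this saddle point? And how far does each one differ from the first?

One convention is needed here: unless something else is named, an energy here is an electronic energy at B3LYP-D3(BJ)/def2-SVP in the gas phase, and a barrier is counted from the minimum at the reactant end of the path. In the calculation, the climb to the saddle point comes out as a 48.3 kcal/mol barrier in electronic energy above the minimum at the reactant end of the path at B3LYP-D3(BJ)/def2-SVP in the gas phase. The first single point gives a 48.4 kcal/mol barrier in electronic energy above the minimum at the reactant end of the path at B3LYP/def2-SVP//B3LYP-D3(BJ)/def2-SVP in the gas phase. Next comes a 54.4 kcal/mol barrier in electronic energy above the minimum at the reactant end of the path at M06-2X/def2-TZVP//B3LYP-D3(BJ)/def2-SVP in the gas phase. The third single point yields a 53.3 kcal/mol barrier in electronic energy above the minimum at the reactant end of the path at ωB97M-V/def2-TZVP//B3LYP-D3(BJ)/def2-SVP in the gas phase.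

Now look at the far end of the path, where the two products stand. The optimised structures give a -9.9 kcal/mol reaction energy in electronic energy between the minima at the two ends of the path at B3LYP-D3(BJ)/def2-SVP in the gas phase. The first single point has a -13.8 kcal/mol reaction energy in electronic energy between the minima at the two ends of the path at B3LYP/def2-SVP//B3LYP-D3(BJ)/def2-SVP in the gas phase. Next comes a -4.3 kcal/mol reaction energy in electronic energy between the minima at the two ends of the path at M06-2X/def2-TZVP//B3LYP-D3(BJ)/def2-SVP in the gas phase. The third single point yields a -3.8 kcal/mol reaction energy in electronic energy between the minima at the two ends of the path at ωB97M-V/def2-TZVP//B3LYP-D3(BJ)/def2-SVP in the gas phase.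

That brings us back to your second question, and to the barrier alone. Start with the dispersion term, which is a piece of the level of the optimisation: at B3LYP-D3(BJ)/def2-SVP, in electronic energy, the D3(BJ) dispersion term moves the barrier, counted from the minimum at the reactant end of the path, by 0.0 kcal/mol, which counts as about the same. Take the next level in the same order as before: in electronic energy in the gas phase, the change from B3LYP-D3(BJ)/def2-SVP to M06-2X/def2-TZVP//B3LYP-D3(BJ)/def2-SVP raises the barrier, counted from the minimum at the reactant end of the path, by 6.0 kcal/mol. For the remaining level, in electronic energy in the gas phase, the change from B3LYP-D3(BJ)/def2-SVP to ωB97M-V/def2-TZVP//B3LYP-D3(BJ)/def2-SVP raises the barrier, counted from the minimum at the reactant end of the path, by 4.9 kcal/mol.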